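I begin with what sits on the reacting atoms in `Clc1ccc([N:5]=[N+:4]=[N-:2])cc1.OC[C:6]#[CH:9]>>OC[c:6]1[n:2][n:4][n:5](-c2ccc(Cl)cc2)[cH:9]1`. N5 carries the aryl ring with its para chlorine. N2 is the terminal nitrogen of the azide, with no group on it. N4 stands between them. C6 is the inner alkyne carbon and carries the hydroxymethyl group. C9 is the alkyne end and carries a hydrogen.

As drawn, from left to right, this step is a 1,3-dipolar cycloaddition of an azide to an alkyne.

Two bonds form, N5-C9 and N2-C6. The product holds a ring of five atoms: C6, N2, N4, N5 and C9.

What would one expect from these structures? The forecaster reasoned that both new bonds would form in one transition state. It reasoned that bending the azide and the alkyne would cost energy. The forecaster thought the para chlorine would have a slight effect. It expected the hydroxymethyl group to behave as a plain alkyl substituent. The forecaster expected the step to release energy, since the weak azide pi bonding would go and two new sigma bonds would come.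

Now I fix my terms. Unless the sentence names something else, read every energy as electronic energy at ωB97M-V/def2-TZVP on geometries from B3LYP-D3(BJ)/def2-SVP in the gas phase and every barrier as measured from the separated molecules.

How high is the saddle point? I commit to one number to start from: the calculation finds a barrier of 18.7 kcal/mol above the separated molecules, in electronic energy at ωB97M-V/def2-TZVP//B3LYP-D3(BJ)/def2-SVP in the gas phase. The blind forecast of 26.0 kcal/mol for the barrier in electronic energy above the separated molecules at ωB97M-V/def2-TZVP//B3LYP-D3(BJ)/def2-SVP in the gas phase proved 7.3 kcal/mol too high.

From here I keep the same saddle point and change the kind of energy, one term at a time. Zero-point energy is the vibrational energy that a molecule keeps even at absolute zero. With that term I write down a barrier of 19.6 kcal/mol above the separated molecules, in electronic energy with zero-point energy at ωB97M-V/def2-TZVP//B3LYP-D3(BJ)/def2-SVP in the gas phase.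

Enthalpy is my next stop. Here I have a barrier of 19.1 kcal/mol above the separated molecules, in enthalpy at ωB97M-V/def2-TZVP//B3LYP-D3(BJ)/def2-SVP in the gas phase.

Then I turn to free energy. I start with the harmonic treatment and arrive at a barrier of 31.3 kcal/mol above the separated molecules, in free energy (harmonic, 1 atm) at ωB97M-V/def2-TZVP//B3LYP-D3(BJ)/def2-SVP in the gas phase. The barrier, counted from the separated molecules, rises by 12.6 kcal/mol when free energy (harmonic, 1 atm) takes the place of electronic energy at B3LYP-D3(BJ)/def2-SVP in the gas phase.

What about the low modes? I switch their treatment and note a barrier of 32.5 kcal/mol above the separated molecules, in free energy (low modes after Grimme, 1 atm) at ωB97M-V/def2-TZVP//B3LYP-D3(BJ)/def2-SVP in the gas phase.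

The standard state is the last choice on my list. I keep the low modes as they are, change the state, and get a barrier of 30.6 kcal/mol above the separated molecules, in free energy (low modes after Grimme, 1 M) at ωB97M-V/def2-TZVP//B3LYP-D3(BJ)/def2-SVP in the gas phase. I go back to the harmonic treatment and write a barrier of 29.4 kcal/mol above the separated molecules, in free energy (harmonic, 1 M) at ωB97M-V/def2-TZVP//B3LYP-D3(BJ)/def2-SVP in the gas phase.

I am done with the saddle point. Where does the step lead?

The calculation reports a -67.7 kcal/mol reaction energy between the minima at the two ends of the path, in electronic energy at ωB97M-V/def2-TZVP//B3LYP-D3(BJ)/def2-SVP in the gas phase. I also note a -63.4 kcal/mol reaction energy between the minima at the two ends of the path, in electronic energy at B3LYP-D3(BJ)/def2-SVP in the gas phase. Then I have a -73.4 kcal/mol reaction energy between the separate, relaxed molecules of the two sides, in electronic energy at ωB97M-V/def2-TZVP//B3LYP-D3(BJ)/def2-SVP in the gas phase. The blind forecast of -60.0 kcal/mol for the reaction energy in electronic energy between the separate, relaxed molecules of the two sides at ωB97M-V/def2-TZVP//B3LYP-D3(BJ)/def2-SVP in the gas phase proved 13.4 kcal/mol too high.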